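`CC(C)(C)[C:5](CN1C(=O)C(=O)c2ccccc21)=[O:1].[RuH:6]<-1<-2<-3<-4<-56(<-[c]7([cH]5[c]4([cH]3[c]2(C)[cH]71)C)C)<-[NH2:3]CC[N]6S(c1ccc(cc1)C)(=O)=O`

A: The organic partner is an isatin, bound at its ring nitrogen to a methylene that leads to the ketone C5-O1, which also bears a tertiary butyl group. Beside it stands a ruthenium hydride. `CC(C)(C)[C:5](CN1C(=O)C(=O)c2ccccc21)=[O:1].[RuH:6]<-1<-2<-3<-4<-56(<-[c]7([cH]5[c]4([cH]3[c]2(C)[cH]71)C)C)<-[NH2:3]CC[N]6S(c1ccc(cc1)C)(=O)=O>>CC(C)(C)[C@H:5](CN1C(=O)C(=O)c2ccccc21)[OH:1].[Ru:6]1<-2<-3<-4<-5<-6(<-[cH]7[c]6(C)[cH]2[c]5([cH]3[c]47C)C)[N](S(c2ccc(C)cc2)(=O)=O)CC[NH:3]1`

B: What kind of step is this?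

A: The step is the reduction of a carbonyl group by a ruthenium hydride and the amine bound beside it.

B: And what sits on the metal?

A: At the start Ru6 holds mesitylene and a tosylated ethylenediamine. Ru6 also carries the hydrogen H6, and the amine nitrogen N3 on Ru6 carries the hydrogen H3. The other nitrogen of the chelate bears the tosyl group. A neural network potential named OrbMol v2 supplied the energies and coordinates.

B: Which atoms take part?

A: As drawn, C5-H6 and O1-H3 form, and Ru6-H6 and N3-H3 break. The adjacent carbonyl groups of the isatin stay as drawn, and in the second minimum C5 is an alcohol carbon.

B: The drawing leaves questions open. Do the partners drift apart? Do both hydrogens travel in one move, or does H6 go ahead of H3?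

A: Take the partners first. The two drawn molecules make up a single complex at the start and at the end. No bond lengths are given for the start and the end, as too few were checked.

B: What does the transition state look like, then?

A: C5-H6 is 1.28 Å at the saddle, and at the saddle point Ru6-H6 stands at 1.97 Å. At the saddle point N3-H3 reads 1.10 Å, and at the transition state O1-H3 reads 1.45 Å. At the transition state O1-C5 reads 1.31 Å, and Ru6-N3 reads 2.10 Å at the saddle point. At the transition state the angle Ru6-H6-C5 comes to 149°, and the angle N3-H3-O1 measures 162° in the transition state.

B: Which hydrogen leads there?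

A: The hydride still bridges metal and carbon at the transition state, nearer to carbon, while the proton is on the move.

B: Is that the whole path, with one top?

A: A stop on the way, at an ion pair in which only the hydride has moved, is not ruled out by this method, and it would mean a second saddle point.

B: Now the energies, please.

A: OrbMol v2 approximates ωB97M-V/def2-TZVPD, and a small network trained at this level on similar steps corrected its electronic energies. The electronic energies hold no zero-point energy, and a hydrogen moves in this step. The scale is gas-phase electronic energy, from the starting minimum. The complex in the first minimum faces a climb of 18.4 kcal/mol to the saddle point. Only one starting conformer and arrangement of the partners was followed.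

B: And where does the path end?

A: The second minimum sits 4.1 kcal/mol above the first. The alcohol complex there faces a return barrier of 14.3 kcal/mol. The other steps of the cycle were not computed.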